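Bonds to make and break in `N#C/[CH:6]=[CH:9]\[CH2:1][N:2]=[N+:8]=[N-:4]>>N#C[C@H:6]([CH:9]=[CH2:1])[N:4]=[N+:8]=[N-:2]`: N4-C6 forms, N2-C1 breaks. That is one new bond and one lost, and the azide leaves one carbon end of the chain and arrives on the other.

The step drawn here, read from left to right, is a [3,3]-sigmatropic shift of an allylic azide (Winstein rearrangement).

Now the atoms, reading the reactant `N#C/[CH:6]=[CH:9]\[CH2:1][N:2]=[N+:8]=[N-:4]` from the left. A cyano group sits on C6. C6 carries one hydrogen and is doubly bonded to C9, which also carries one hydrogen. C9 is joined to C1, a methylene carbon, and C1 holds the azide through N2. The azide chain runs N2, N8, N4: N8 is the central nitrogen with the formal positive charge, and N4 is the terminal nitrogen with the formal negative charge. As drawn, the cyano group and C1 stand cis across the double bond between C6 and C9. The reacting atoms make a chain of six: C6, C9, C1, N2, N8, N4. The new bond joins the two ends of that chain.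

Then the product `[CH2:1]=[CH:9][C@@H:6](C#N)[N:4]=[N+:8]=[N-:2]`. C6 is a saturated carbon with four different groups on it: its hydrogen, the cyano group, the azide through N4, and a vinyl group made of C9 and C1. It is a stereocentre, drawn with one configuration. C1-C9 rises to a double bond, and C9-C6 drops to a single bond. C1 is now a terminal methylene with no nitrogen on it. The azide has the same drawn form on both sides, but its ends have traded roles: N4 is the nitrogen on carbon, N2 is the terminal nitrogen with the formal negative charge, and N8 stays central with the formal positive charge. The cyano group itself is untouched. In the reactant it stands on a carbon two bonds away from the azide-bearing carbon; in the product it shares a carbon with the azide.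

At B3LYP-D3(BJ)/def2-SVP in the gas phase: electronic energies, counted from the minimum at the reactant end of the path; a bond's progress is the share made of its change in Wiberg bond order between the path's two ends.

This step's barrier is 29.4 kcal/mol and its reaction energy +6.9 kcal/mol.

The saddle point in numbers: N4-C6 2.09 Å (bond order 0.37) and N2-C1 2.16 Å (bond order 0.32).

At the saddle point the two forming and breaking bonds have come 53% of their way on the mean; its class, 72 steps computed alike, has a median of 52%, with eight of ten from 49% to 54%: this step lies at the upper edge of that span, within a point of its end.

Of these steps the half with a reaction energy of +3.5 kcal/mol or under has its saddle points at a median of 50%, the other half at 54%: in this class the bonds have come less far at the saddle points of the less uphill steps; this step is of the more uphill half.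

Beside two other classes computed alike, from the most downhill on, each with its median reaction energy and the median of how far the bonds have come at its saddle points: a 1,5-electrocyclisation of a C-vinyl nitrile ylide, 73 steps: -42.9 kcal/mol, 25%; a 1,3-dipolar cycloaddition of a nitrone to a nitrile, 68 steps: -16.6 kcal/mol, 40%; this step's class, 72 steps: +3.5 kcal/mol, 52%.

Over the steps of this step's class the bond in N4-C6's place is the further along at the saddle point in 0 of every 100, the one in N2-C1's place in 90; in 10 the two are level or no call can be made; for this step no call can be made.

In this step's class the bonds have come within 3 points of the class's median in eight of ten or more of the steps: so much to allow for on a next step of the class; less far the less uphill that next step is.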